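`[H]/[N:2]=[C:8](\C)N.C[NH:5][CH:1](N)[CH3:4]`

Take the ring of six reacting atoms at the saddle point, C8, N2, H5, N5, C1 and C4, in this reaction: `[H]/[N:2]=[C:8](\C)N.C[NH:5][CH:1](N)[CH3:4]>>C/[N:5]=[CH:1]\N.C[C:8](N)([NH2:2])[CH3:4]`. This step is classed by the bonds that change in it: a carbon-carbon bond forms, a hydrogen-nitrogen bond forms, a carbon-carbon bond breaks, a hydrogen-nitrogen bond breaks, a carbon-nitrogen single bond becomes a double bond and a carbon-nitrogen double bond becomes a single bond; the other members are steps that start from two molecules, taken from a public data set and computed anew, that share this pattern. For the class it counts which bonds change and which of them share an atom, nothing else in the molecules; no member has more than 10 non-hydrogen atoms.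

What are the two molecules? In `[H]/[N:2]=[C:8](\C)N`, an amidine, C8 carries a methyl group and an amino group, and a double bond joins C8 to N2, which bears one hydrogen. In the partner `C[NH:5][CH:1](N)[CH3:4]`, C1 carries a hydrogen, an amino group, the methyl carbon C4 and N5, and N5 bears a methyl group and H5. Which bonds are lost? C4-C1 breaks, and H5-N5 breaks. What takes up C4 and H5? C8-C4 forms on the carbon of the amidine, and N2-H5 forms on its nitrogen. And the two carbon-nitrogen bonds? C1-N5 rises to a double bond, and C8-N2 drops to a single bond. What is new in the products? In `C/[N:5]=[CH:1]\N` C1 bears a hydrogen and an amino group beside the new double bond to N5, which bears a methyl group. In `C[C:8](N)([NH2:2])[CH3:4]` C8 bears two methyl groups and two amino groups, and N2 is one of those amino groups, with the former H5 as its new hydrogen.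

In this class two molecules meet at the saddle point; its barriers here are measured from the separated molecules, at B3LYP-D3(BJ)/def2-SVP, gas phase, on that level's own geometries and harmonic frequencies. The energy that vibrations keep at absolute zero, the zero-point energy, differs between starting point and saddle point: that difference is added to the electronic barrier. This step has an electronic barrier of 58.9 kcal/mol; with zero-point energy it stands at 54.1 kcal/mol: a correction of -4.8 kcal/mol. 91 of this class's steps give a median correction of -1.6 kcal/mol; their middle four fifths span -3.0 kcal/mol to -0.1 kcal/mol; the step told here lies under that range. To estimate a further step of this class, take 1.6 kcal/mol off its electronic barrier and expect to be within 1.5 kcal/mol, as for at least four in five counted steps. Applied here the rule yields 57.3 kcal/mol, the calculation 54.1 kcal/mol; that leaves 3.2 kcal/mol, which is outside the margin. This step's electronic barrier is better taken from ωB97M-V/def2-TZVP, which on the same geometries gives 69.5 kcal/mol.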